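What has to happen to the bonds in this reaction, `CC[C@@H:8](C(C)(C)C)[C:9](=O)[CH:7]=[N+:5]=[N-:6]>>CC[C@@H:8](C(C)(C)C)[CH:7]=[C:9]=O.[N:5]#[N:6]`?

C8-C7 has to form, and C8-C9 and C7-N5 have to break. The step drawn here, read from left to right, is a Wolff rearrangement.

Take the reactant atom by atom, `CC[C@H:8]([C:9](=O)[CH:7]=[N+:5]=[N-:6])C(C)(C)C`. C9 is a carbonyl carbon, double-bonded to its oxygen, with C8 and C7 as its two carbon neighbours. C7 carries one hydrogen and the diazo unit, in which N5 bears the positive formal charge and N6 the negative one. C8 is a stereocentre that carries one hydrogen, an ethyl group and a tert-butyl group. The two nitrogen atoms leave as `[N:5]#[N:6]`, with N5-N6 drawn double in the reactant and triple in the product. The other product is the ketene `CC[C@H:8]([CH:7]=[C:9]=O)C(C)(C)C`, in which C9-C7 rises to a double bond. C9 there has two neighbours, C7 and its oxygen, and C7 carries C8 and one hydrogen.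

The zero of every barrier is the reactant at its lowest located minimum; every structure stays as optimised in the gas phase; a solvent model changes the energy alone; barriers are told in electronic energy, at B3LYP-D3(BJ)/def2-SVP. This step's barrier is 42.1 kcal/mol in a conductor-like polarizable continuum model of acetonitrile and 42.6 kcal/mol in the SMD (solvation model based on density) continuum model of acetonitrile: the change of model shifts the barrier by +0.5 kcal/mol. Taking the 110 counted steps of the class together, eight of ten shifts lie from +0.3 kcal/mol to +0.8 kcal/mol, around a median of +0.6 kcal/mol; this step is one of the counted; it lies within that span. If a further step of this class is in question, the estimate of the barrier in the SMD model of acetonitrile is the value in the conductor-like model of acetonitrile plus 0.6 kcal/mol, in most cases within 0.3 kcal/mol (so far does the span reach from its median); the margin tells how well the one model's barrier can stand in for the other's, nothing on either model's accuracy. Taking this step as the case, 42.1 kcal/mol plus 0.6 kcal/mol is 42.7 kcal/mol, beside 42.6 kcal/mol computed in the SMD model of acetonitrile; the gap, 0.1 kcal/mol, lies inside the margin; the barrier in the conductor-like model of acetonitrile, left as it is, lies 0.5 kcal/mol from the value computed in the SMD model of acetonitrile.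

How often such an estimate holds was counted on some computed cases of the class; for further cases it may hold less often.

On the same geometries the more reliable ωB97M-V/def2-TZVP puts this step's gas-phase barrier 9.8 kcal/mol lower than B3LYP-D3(BJ)/def2-SVP does.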